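Looking at the two structures on the board, the forecaster thought of a ring closure between a four-carbon chain of alternating double bonds and a single alkene. Let us put names on things before we follow that thought: partner A is `[CH2:3]=[CH:6]/[CH:8]=[CH:2]\Cl`, which bears C2, C3, C6 and C8, and partner B is `[CH2:5]=[CH:7]C(=O)OC`, which bears C5 and C7. The labelled reaction is `Cl/[CH:2]=[CH:8]\[CH:6]=[CH2:3].COC(=O)[CH:7]=[CH2:5]>>COC(=O)[C@@H:7]1[CH2:3][CH:6]=[CH:8][C@@H:2](Cl)[CH2:5]1`. As drawn, C3-C7 forms and C2-C5 forms, and a ring of six carbons results. In that ring C6-C8 rises to a double bond, while C2-C8, C3-C6 and C5-C7 drop to single bonds. The chlorine stands on C2, and the ester group stands on C7.

Now the forecaster's reasoning, kept brief. The forecaster reasoned that the ester group makes the acrylate the electron-poor side, and that its unsubstituted end carbon should be the more electrophilic one. From that it expected the bond at this end carbon to be the shorter of the two at the saddle point, with the bond at the ester-bearing carbon expected to be the longer one. The forecaster thought the chlorine would polarise its own partner only weakly. It reasoned that joining the ester-bearing carbon to the bare chain terminus is the electronically less favourable pairing, so the barrier should sit somewhat above that of the other pairing. The forecaster also assumed that bringing the chain into the shape needed for ring closure, with the chlorine turned inward, would cost energy on the way up. As for the look of the saddle point, the forecaster judged both distances to lie between a full single bond and a mere contact, and it reasoned that the transition state should therefore be central.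

We turn to the calculation, and we begin with geometry. The reacting atoms form a ring of six atoms at the saddle point, endo, with the chain s-cis, and the path has a single stage. The optimised saddle point has C3-C7 measuring 2.42 Å at the transition state. On this distance, the forecast of 2.32 Å for C3-C7 was 0.10 Å too short, which counts as a hit. The other new bond comes next, and here we find C2-C5 measuring 2.13 Å. The forecast of 2.18 Å for C2-C5 was 0.05 Å too long, which counts as a hit.

Next we ask what it costs to get there. One convention before any energy goes on the board: what follows is electronic energy at ωB97M-V/def2-TZVP on geometries from B3LYP-D3(BJ)/def2-SVP in the gas phase wherever nothing else is named, with each barrier counted from the separated molecules. We can split the climb into what each partner pays and what the pair gets back. Bending the chain costs an electronic distortion energy of partner A of 23.4 kcal/mol at B3LYP-D3(BJ)/def2-SVP in the gas phase. The alkene pays an electronic distortion energy of partner B of 8.5 kcal/mol at B3LYP-D3(BJ)/def2-SVP in the gas phase. Against these stands an electronic interaction energy of -16.8 kcal/mol between the two distorted partners at the transition state at B3LYP-D3(BJ)/def2-SVP in the gas phase. On the level of the geometry itself the calculation gives a barrier of 15.2 kcal/mol in electronic energy above the separated molecules at B3LYP-D3(BJ)/def2-SVP in the gas phase. With the energy re-evaluated on that geometry, we arrive at a barrier of 22.4 kcal/mol in electronic energy above the separated molecules at ωB97M-V/def2-TZVP//B3LYP-D3(BJ)/def2-SVP in the gas phase. For the height of the climb, the blind forecast of 21.5 kcal/mol for the barrier in electronic energy above the separated molecules at ωB97M-V/def2-TZVP//B3LYP-D3(BJ)/def2-SVP in the gas phase was 0.9 kcal/mol too low, which counts as a hit.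

What remains is how far along the saddle point lies. A word on the bookkeeping: bond orders are Wiberg bond orders in the IAO basis and charges are IAO charges, at B3LYP-D3(BJ)/def2-SVP. For the bond at the ester-bearing carbon, C3-C7 stands at 28% of its change in bond order at the transition state. For the bond at the chlorine-bearing carbon, C2-C5 stands at 41% of its change in bond order. Over the pair, on average the two forming bonds stand at 35% of their change in bond order. Regarding the position along the path, the blind forecast that the transition state would be central does not hold: this is an early transition state.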